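How high is the barrier of this step, and how long are the two changing bonds at its transition state?

Let us begin with what the forecaster could see, and what it could not. It had the drawn structures and the list of bonds that change, and it had no number of the calculation. Here is the step as drawn: `c1(-c2[cH:8][c:4](c([nH]c2)=O)[O:5][C:7]([CH:2]=[CH2:6])(C)C)cc(Cl)c(cc1)F>>Clc1cc(C2[C@H:8]([CH2:6][CH:2]=[C:7](C)C)[C:4](=[O:5])C(=O)NC=2)ccc1F`.

Read the drawing slowly. In the reactant O5 links ring carbon C4 to C7, and C7 bears two methyl groups and the vinyl group made of C2 and C6. In the product C6 is bonded to C8, while C7 and O5 are no longer bonded. So one bond forms, C6-C8, and one breaks, C7-O5. The drawing also shows O5-C4 and C2-C7 rising to double bonds, and C4-C8 and C6-C2 dropping to single bonds.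

As drawn, the step is a Claisen shift of an allyl aryl ether.

Now follow the forecaster's thinking. The forecaster reasoned that disrupting this nitrogen-containing ring should cost less than disrupting a benzene ring. It expected the two methyl groups to weaken C7-O5 and to stabilise positive charge on C7. They should also make the new alkene more substituted. The aryl group next to C8 should work against this, since it would hinder the approach of C6. The forecaster concluded that the barrier should sit below that of a simple allyl phenyl ether.

For the transition state, the forecaster pictured a dissociative structure. It expected C7-O5 to be strongly stretched because C7 could carry positive charge and the ring oxygen should be a decent leaving fragment. C6-C8 should remain long, since the ring carbon next to the aryl group would engage late.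

Now we can turn to the calculation. The source of the energies and coordinates is a neural network potential named OrbMol v2. The zero is the minimum on the reactant side, with gas-phase electronic energy, if nothing else is said.

Overall, the step comes out with a -1.3 kcal/mol reaction energy, from start to end of the path. The reactant faces a barrier of 28.2 kcal/mol. The blind forecast of 30.0 kcal/mol for the barrier ended up 1.8 kcal/mol too high. The path was followed from one initial conformer.

What does the transition state look like? GFN2-xTB yielded the Wiberg bond orders. Around C4, the saddle point shows a C4-C8 bond order of 1.29 at the saddle and an O5-C4 bond order of 1.49. Along the chain of C7, C2 and C6, it shows a C2-C7 bond order of 1.38 and a C6-C2 bond order of 1.52. The two bonds that are made and broken carry a C6-C8 bond order of 0.30 and a C7-O5 bond order of 0.26.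

Last come the lengths you asked about. The bond to O5 shows a C7-O5 distance of 1.46 Å at the path's start and a C7-O5 distance of 2.12 Å at the transition state. The guess of 2.30 Å for C7-O5 came out 0.18 Å too long. The new bond shows C6-C8 of length 1.56 Å at the product end of the path and a C6-C8 distance of 2.25 Å in the transition state. The forecast of 2.40 Å for C6-C8 was 0.15 Å too long. The potential was trained to match ωB97M-V with def2-TZVPD. The energy of the saddle point was lowered by three tenths of a kcal/mol, to match DFT on related steps.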